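On seeing `CC(=O)[CH:1]=[N+:6]=[N-:4].CC(C)(C)OC[C:2]#[CH:8]>>CC(=O)[C@H:1]1[N:6]=[N:4][C:2](COC(C)(C)C)=[CH:8]1`, the forecaster thought that the acetyl group would lower the empty orbital of the diazo unit and, probably mistakenly, that it would concentrate that orbital at C1; in a diazo ketone that orbital lies more on the nitrogens. As drawn, from left to right, this step is a 1,3-dipolar cycloaddition of a diazo compound to an alkyne. Partner A is `CC(=O)[CH:1]=[N+:6]=[N-:4]`, which bears C1, N4 and N6, and partner B is `[CH:8]#[C:2]COC(C)(C)C`, which bears C2 and C8.

The drawn structures fix the bookkeeping. In partner A, C1 carries a hydrogen and the acetyl group and is joined to N6, which is joined to N4. Partner B ends in the triple bond between C2 and C8; C8 carries a hydrogen, and C2 carries the tert-butoxymethyl group. Two bonds form, C1-C8 and N4-C2, and the drawn product has a five-membered ring of C1, N6, N4, C2 and C8. In that ring C1-N6 drops to a single bond, while C2 and C8 share a double bond and N6 and N4 share another.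

The forecaster reasoned that C8 would be the exposed end of the alkyne and the electron-richer one. It expected the main interaction to be donation from the alkyne into the diazo unit at C1. The forecaster concluded that C1-C8 should be clearly more advanced than N4-C2 at the transition state. It expected the tert-butoxymethyl group on C2 to hold N4-C2 back. For the barrier, the forecaster reasoned that bringing two molecules together would carry an entropic cost. It judged that the alkyne would be neither strongly activated nor strongly electron-rich. The forecaster expected a strongly exergonic step, and it reasoned that the transition state should come early on the path. Both forming bonds should still be long there, in the forecaster's view.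

Now the geometry of the saddle point. This structure carries a single imaginary frequency of 474i cm-1. The path has a single stage. The reacting atoms at the transition state form a ring of five atoms, and the carbonyl group on C1 is s-trans.

The optimised structure has C1-C8 measuring 2.19 Å at the transition state, and the path ends with C1-C8 measuring 1.49 Å at the product end of the path. The blind forecast of 2.22 Å for C1-C8 at the transition state came out 0.03 Å too long, which counts as a hit. The other new bond appears as N4-C2 measuring 2.29 Å, and its path ends with N4-C2 measuring 1.43 Å at the product end of the path. The blind forecast of 2.60 Å for N4-C2 at the transition state came out 0.31 Å too long.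

Lengths alone leave open how much bonding has developed, and a second measure is needed. Here by bond order is meant the Wiberg bond order in the IAO basis, by charge the IAO charge, at B3LYP-D3(BJ)/def2-SVP. How far have the two new bonds come? The computed structure has a bond order of 0.32 for C1-C8 at the transition state and a bond order of 0.27 for N4-C2. C1-C8 has covered 31% of the way to its product bond order, and N4-C2 has covered 24% of the way to its product bond order. Among the bonds already present in the reactants, the calculation has a bond order of 1.26 for C1-N6, a bond order of 2.52 for C8-C2 and a bond order of 2.29 for N6-N4. The motion across the saddle point adds one further measure: of the stretching of the two forming bonds in the imaginary mode, C1-C8 makes up 63%. The two forming bonds have made 28% of their change in bond order on average at the transition state. On the position of the transition state along the path, the blind forecast that the transition state would be early holds: the transition state is early.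

The question now is energy, and here the level is B3LYP-D3(BJ)/def2-TZVP//B3LYP-D3(BJ)/def2-SVP in the gas phase, energies are told in free energy (harmonic, 1 atm) and a barrier is measured from the separated molecules, save where something else is named. What does it cost to bring the two partners into this geometry? The electronic distortion energy of partner B at B3LYP-D3(BJ)/def2-SVP in the gas phase, 8.6 kcal/mol, is smaller than that of partner A, 20.5 kcal/mol. The 20.5 kcal/mol of electronic energy to distort partner A, the 8.6 kcal/mol of electronic energy to distort partner B and the electronic interaction energy of -16.2 kcal/mol between them add up to the barrier of 12.9 kcal/mol in electronic energy above the separated molecules at B3LYP-D3(BJ)/def2-SVP in the gas phase. The frontier orbitals of the two partners offer two pairings to consider. The gap from the HOMO of partner A to the LUMO of partner B at B3LYP-D3(BJ)/def2-SVP, 7.6 eV, is larger than the gap from the HOMO of partner B to the LUMO of partner A at B3LYP-D3(BJ)/def2-SVP, 5.0 eV.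

The surrounding medium enters next, through two continuum treatments. The barrier, counted from the separated molecules, rises by 1.8 kcal/mol on the way from the gas phase into the SMD (solvation model based on density) continuum model of acetonitrile, at B3LYP-D3(BJ)/def2-SVP, in electronic energy. The barrier, counted from the separated molecules, moves by 0.8 kcal/mol on the way from the gas phase into the SMD (solvation model based on density) continuum model of toluene, at B3LYP-D3(BJ)/def2-SVP, in electronic energy: the two values count as about the same.

Across the whole step, from the two molecules to the ring, the calculation places a reaction energy of -25.4 kcal/mol at B3LYP-D3(BJ)/def2-TZVP//B3LYP-D3(BJ)/def2-SVP in the gas phase, in free energy (harmonic, 1 atm), between the separate, relaxed molecules of the two sides. Last comes the free-energy climb to the saddle point. One set of structures, the saddle point and the minima on both sides as optimised at B3LYP-D3(BJ)/def2-SVP, gives a barrier in free energy (harmonic, 1 atm) above the separated molecules in the gas phase of 26.1 kcal/mol at B3LYP-D3(BJ)/def2-SVP, 28.1 kcal/mol at M06-2X/6-31G(d), 27.4 kcal/mol at PBE0-D3(BJ)/def2-TZVP, 30.2 kcal/mol at ωB97X-D/6-311+G(d,p) and 28.9 kcal/mol at B3LYP-D3(BJ)/def2-TZVP. The blind forecast of 27.5 kcal/mol for the barrier in free energy (harmonic, 1 atm) above the separated molecules at B3LYP-D3(BJ)/def2-TZVP//B3LYP-D3(BJ)/def2-SVP in the gas phase came out 1.4 kcal/mol too low, which counts as a hit. For steps of this kind the more reliable ωB97M-V/def2-TZVP puts the reaction energy about 8 kcal/mol lower than B3LYP-D3(BJ)/def2-TZVP does, which would make it about -33 kcal/mol in free energy for this step.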